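`CCO[C@@H:4]([CH:1]=[CH2:6])[O:5][C:9]#[N:3]`

Start with carbon C4 in the drawing. It bears one hydrogen and three other groups: an ethoxy group, a vinyl group and an oxygen, O5, that carries a cyano group. Next to C4 stands C1, the inner carbon of the vinyl group, with one hydrogen of its own, and beyond C1 lies C6, a methylene end. The cyano group is C9 triply bonded to N3, and it hangs on O5 through C9. The reaction as drawn is `CCO[C@@H:4]([CH:1]=[CH2:6])[O:5][C:9]#[N:3]>>CCO/[CH:4]=[CH:1]/[CH2:6][N:3]=[C:9]=[O:5]`. As drawn, from left to right, this step is a [3,3]-sigmatropic rearrangement of an allylic cyanate or thiocyanate to an isocyanate or isothiocyanate.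

Read along the skeleton of the starting material, C4 is joined to C1 and C1 to C6 on one side, and C4 to O5, O5 to C9 and C9 to N3 on the other, so the two ends of this chain are C6 and N3. The ethoxy group stands on C4 on both sides of the arrow, and its own bonds stay as they are. One bond forms and one breaks. The new bond N3-C6 joins the two chain ends, and O5-C4 breaks. Four other bonds change their order as drawn: C1-C6 drops to a single bond, C4-C1 rises to a double bond, N3-C9 goes from triple to double, and C9-O5 rises to a double bond. At the saddle point the six atoms C4, C1, C6, N3, C9 and O5 form a ring. The product, `CCO/[CH:4]=[CH:1]/[CH2:6][N:3]=[C:9]=[O:5]`, carries an isocyanate group on the methylene carbon C6. C4 now bears the ethoxy group and one hydrogen and is no longer a stereocentre, and its double bond to C1 is drawn trans.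

The geometries come from B3LYP-D3(BJ)/def2-SVP; the barriers, electronic energies in the gas phase, count from the reactant at its lowest located minimum. 6.8 kcal/mol at B3LYP-D3(BJ)/def2-SVP, 5.1 kcal/mol at B3LYP-D3(BJ)/def2-TZVP: this step's barrier moves by -1.7 kcal/mol between the two. Its class, 165 steps computed alike, has a median of -2.1 kcal/mol for that change, with eight of ten from -2.6 kcal/mol to -0.8 kcal/mol: this step lies inside that span. In eight of ten or more of these steps the class's median, added to the barrier at B3LYP-D3(BJ)/def2-SVP, gave the barrier at B3LYP-D3(BJ)/def2-TZVP to within 1.3 kcal/mol: on a next step of the class computed alike allow for that much. On this step itself 6.8 kcal/mol with the median added gives 4.7 kcal/mol, 0.4 kcal/mol from the 5.1 kcal/mol at B3LYP-D3(BJ)/def2-TZVP: within that allowance; with nothing added the two barriers lie 1.7 kcal/mol apart; this step is itself among the 165 steps counted.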